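`[CuH:1]<-1<-2(<-[P](CC[P]1(C)C)(C)C)<-[CH2:3]=[CH:4]2[C@]1([C@H](C(COC(=O)c2ccc(OC)cc2)=C)C[C@H](C(=C)C)CC1)C`

The organic partner is a cyclohexane ring that carries a terminal vinyl group, and this vinyl group, C3-C4, is held side-on by Cu1. The step reads: `[CuH:1]<-1<-2(<-[P](CC[P]1(C)C)(C)C)<-[CH2:3]=[CH:4]2[C@]1([C@H](C(COC(=O)c2ccc(OC)cc2)=C)C[C@H](C(=C)C)CC1)C>>[Cu:1]<-1([CH2:3][CH2:4][C@@]2(C)[C@H](C(=C)COC(c3ccc(OC)cc3)=O)C[C@@H](CC2)C(C)=C)<-[P](CC[P]1(C)C)(C)C`. The step is the shift of a hydride from copper to the inner carbon of a bound alkene. C4 is attached to a ring carbon that also bears a methyl group, and the ring further carries an isopropenyl group and a side chain ending in a methoxybenzoate ester. The ligands on Cu1 at the start include bis(dimethylphosphino)ethane. Both phosphorus atoms of this chelate stay on Cu1 from the first drawing to the last, and at the start Cu1 also carries H1. The ester and the isopropenyl group hold no bond to the metal in either drawing. In the drawing C4-H1 forms while Cu1-H1 and Cu1-C4 break. At the end, Cu1 carries C3 as a primary alkyl group, C4 has become a methylene group, and the C3-C4 link is a single bond. Behind both energies and geometries stands OrbMol v2 (a neural network potential); the potential was trained to reproduce ωB97M-V/def2-TZVPD, and a small network, taught at that level on copper hydride insertions that leave copper on the inner carbon and on like steps at other metals, but on none that leave copper on the end carbon, corrected both geometries and energies. The drawing leaves several questions open. Which carbon of the alkene takes H1, and did the calculation choose it? The drawing fixed the direction of addition, the calculation did not choose it, and the direction that puts Cu1 on C4 is not told here. Was the isopropenyl group or any other site given a trial? No other reactive group of the molecule was tested. Which electronic state was used? All three points were treated as singlets.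

What does the shape look like as H1 moves? C4-H1 stands at 1.67 Å at the transition state. How does the metal's hold on H1 change? Cu1-H1 goes from 1.58 Å at the start to 1.61 Å in the transition state. What happens to the metal's hold on the inner carbon? Cu1-C4 runs from 2.17 Å at the start to 2.11 Å at the transition state. What becomes of the alkene link? C4-C3 moves from 1.36 Å at the start to 1.42 Å at the saddle point. And what can be said of the last geometry? Bond lengths at the end are left out, as too few were checked.

How does the step look in energy? Gas-phase electronic energy is meant, measured from the starting minimum. The forward step faces an activation barrier of 11.6 kcal/mol. A single initial conformer underlies the barrier. The second minimum sits 9.8 kcal/mol below the first. The same profile gives 21.4 kcal/mol for the reverse step. Do these energies include vibrational terms? Electronic energies include no zero-point energy, and a hydrogen moves in this step.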